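`C[C:7](/[CH:8]=[N:9]/c1ccc([N+](=O)[O-])cc1)=[N+:4]=[N-:6]`

On C7 sit a methyl group, C8 and the diazo unit of N4 and N6, with formal charges of plus on N4 and minus on N6. C8 carries one hydrogen and is doubly bonded to N9, and N9 bears a benzene ring with a nitro group para to it. The step as drawn runs `C[C:7](/[CH:8]=[N:9]/c1ccc([N+](=O)[O-])cc1)=[N+:4]=[N-:6]>>C[c:7]1[cH:8][n:9](-c2ccc([N+](=O)[O-])cc2)[n:6][n:4]1`. The step drawn here, read from left to right, is a ring closure of an alpha-diazoimine to a 1,2,3-triazole.

Which bond is new? N6 and N9 start unbonded, and N9-N6 forms. The drawn product holds a five-membered ring. Its ring atoms are N9, C8, C7, N4 and N6, while the methyl group stays on C7 and the nitro-bearing ring stays on N9.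

What should a forecaster expect from these structures alone? The forecaster reasoned that the lone pair on N9 would supply the electrons of the new bond. The nitro group was expected to draw electron density away from N9 and raise the barrier a little. The forecaster argued that the main cost would be bending the linear diazo unit toward N9 and bringing two nitrogens with lone pairs near each other. The main gain should come from making the triazole out of a high-energy diazo compound, and that gain should make the step strongly downhill.

How high is the climb? The level is ωB97M-V/def2-TZVP//B3LYP-D3(BJ)/def2-SVP in the gas phase and the energies are given in electronic energy, unless something else is named; a barrier is counted from the minimum at the reactant end of the path. The closure has a barrier of 9.3 kcal/mol in electronic energy above the minimum at the reactant end of the path at ωB97M-V/def2-TZVP//B3LYP-D3(BJ)/def2-SVP in the gas phase. The blind forecast of 16.0 kcal/mol for the barrier in electronic energy above the minimum at the reactant end of the path at ωB97M-V/def2-TZVP//B3LYP-D3(BJ)/def2-SVP in the gas phase came out 6.7 kcal/mol too high.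

How does that height depend on the energy method? The next comparison keeps the geometries and changes the method. On the geometries optimised at B3LYP-D3(BJ)/def2-SVP, the saddle point's and those of the minima on both sides, the barrier in electronic energy above the minimum at the reactant end of the path in the gas phase comes to 6.9 kcal/mol at B3LYP-D3(BJ)/def2-SVP, 8.3 kcal/mol at B3LYP-D3(BJ)/def2-TZVP, 10.0 kcal/mol at M06-2X/6-31G(d), 7.2 kcal/mol at PBE0-D3(BJ)/def2-SVP and 9.3 kcal/mol at ωB97M-V/def2-TZVP. Set against B3LYP-D3(BJ)/def2-SVP, B3LYP-D3(BJ)/def2-TZVP//B3LYP-D3(BJ)/def2-SVP raises the barrier, counted from the minimum at the reactant end of the path, by 1.3 kcal/mol, both in electronic energy in the gas phase. In the same comparison, set against B3LYP-D3(BJ)/def2-SVP, M06-2X/6-31G(d)//B3LYP-D3(BJ)/def2-SVP raises the barrier, counted from the minimum at the reactant end of the path, by 3.1 kcal/mol, both in electronic energy in the gas phase. Third among these, set against B3LYP-D3(BJ)/def2-SVP, PBE0-D3(BJ)/def2-SVP//B3LYP-D3(BJ)/def2-SVP moves the barrier, counted from the minimum at the reactant end of the path, by 0.2 kcal/mol, which counts as about the same, both in electronic energy in the gas phase.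

What does a surrounding medium do to the height? Four continuum treatments speak to this. For the first solvent, going from the gas phase to a conductor-like polarizable continuum model of acetonitrile at B3LYP-D3(BJ)/def2-SVP, in electronic energy, moves the barrier, counted from the minimum at the reactant end of the path, by 0.8 kcal/mol, which counts as about the same, and going from the gas phase to the SMD (solvation model based on density) continuum model of acetonitrile at B3LYP-D3(BJ)/def2-SVP, in electronic energy, moves the barrier, counted from the minimum at the reactant end of the path, by 0.2 kcal/mol, which counts as about the same. Turning to the second solvent, going from the gas phase to a conductor-like polarizable continuum model of toluene at B3LYP-D3(BJ)/def2-SVP, in electronic energy, moves the barrier, counted from the minimum at the reactant end of the path, by 0.5 kcal/mol, which counts as about the same, and going from the gas phase to the SMD (solvation model based on density) continuum model of toluene at B3LYP-D3(BJ)/def2-SVP, in electronic energy, moves the barrier, counted from the minimum at the reactant end of the path, by 0.2 kcal/mol, which counts as about the same.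

Where does the step lead? It ends at the triazole `Cc1cn(-c2ccc([N+](=O)[O-])cc2)nn1`. The closure has a -18.7 kcal/mol reaction energy in electronic energy between the minima at the two ends of the path at B3LYP-D3(BJ)/def2-SVP in the gas phase. The calculation also assigns it a -23.7 kcal/mol reaction energy in electronic energy between the minima at the two ends of the path at ωB97M-V/def2-TZVP//B3LYP-D3(BJ)/def2-SVP in the gas phase. The blind forecast of -35.0 kcal/mol for the reaction energy in electronic energy between the minima at the two ends of the path at ωB97M-V/def2-TZVP//B3LYP-D3(BJ)/def2-SVP in the gas phase came out 11.3 kcal/mol too low.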